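The ring in which the bonds change has five atoms, and the labelled reaction names them: `C1CC1[C:6]#[N+:1][O-:4].Clc1cccc([C:5]#[N:3])c1>>Clc1cccc(-[c:5]2[o:4][n:1][c:6](C3CC3)[n:3]2)c1`. On the left, C6 carries the cyclopropyl group and is triple-bonded to N1; N1 carries a formal positive charge, and O4, bonded to N1, a formal negative one. In the second molecule, C5 is attached to a benzene ring that bears a chlorine meta to it, and C5 is triple-bonded to N3. Two bonds form between the molecules, C6-N3 and O4-C5, so the chain of C6, N1 and O4 and the pair of C5 and N3 close into one ring. N1 and O4 remain neighbours in that ring, and C6-N1 and N3-C5, triple as drawn on the left, stand in the product as ring bonds. The step drawn here, read from left to right, is a 1,3-dipolar cycloaddition of a nitrile oxide to a cyano group.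

This step has one saddle point, yet its barrier can be quoted as several numbers. From which starting point is the climb counted? How high is it from each one? What becomes of it when the same geometries are given other levels of theory?

For the energies of this step, the level is ωB97M-V/def2-TZVP//B3LYP-D3(BJ)/def2-SVP in the gas phase, the energies are given in electronic energy and a barrier is counted from the separated molecules, unless something else is named. The step has a barrier of 11.4 kcal/mol at ωB97M-V/def2-TZVP//B3LYP-D3(BJ)/def2-SVP in the gas phase, in electronic energy, above the separated molecules. Two partners offer two starting points: the separated molecules and the complex that they form at the reactant end of the path. The second starting point gives the same saddle point a barrier of 19.7 kcal/mol at ωB97M-V/def2-TZVP//B3LYP-D3(BJ)/def2-SVP in the gas phase, in electronic energy, above the complex of the two partners. How far apart do the two starting points lie for the geometries as optimised? Counted from the complex of the two partners the barrier in electronic energy at B3LYP-D3(BJ)/def2-SVP in the gas phase is 10.5 kcal/mol higher than counted from the separated molecules. The depth of the complex is no sharp number here: in a double-zeta basis close partners borrow each other's basis functions, and that lowers both the complex and the transition state by a few kcal/mol against the separated molecules.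

The geometries can stay in place while the energies are taken anew. What does each level make of the same saddle point? With the saddle point and the minima on both sides kept as optimised at B3LYP-D3(BJ)/def2-SVP, the barrier in electronic energy above the separated molecules in the gas phase comes to 8.0 kcal/mol at B3LYP-D3(BJ)/def2-SVP, 12.9 kcal/mol at M06-2X/6-311+G(d,p), 11.0 kcal/mol at M06-2X/6-31G(d), 13.4 kcal/mol at ωB97X-D/6-311+G(d,p) and 11.4 kcal/mol at ωB97M-V/def2-TZVP. Three shifts measure this saddle point against the geometry's own level. Going from B3LYP-D3(BJ)/def2-SVP to M06-2X/6-31G(d)//B3LYP-D3(BJ)/def2-SVP, in electronic energy in the gas phase, raises the barrier, counted from the separated molecules, by 3.0 kcal/mol. In the same way, going from B3LYP-D3(BJ)/def2-SVP to M06-2X/6-311+G(d,p)//B3LYP-D3(BJ)/def2-SVP, in electronic energy in the gas phase, raises the barrier, counted from the separated molecules, by 4.9 kcal/mol. Likewise, going from B3LYP-D3(BJ)/def2-SVP to ωB97X-D/6-311+G(d,p)//B3LYP-D3(BJ)/def2-SVP, in electronic energy in the gas phase, raises the barrier, counted from the separated molecules, by 5.4 kcal/mol.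

Where does the step lead? The product `Clc1cccc(-[c:5]2[n:3][c:6](C3CC3)[n:1][o:4]2)c1` carries the cyclopropyl group on C6 and the chlorine-bearing benzene ring on C5. The step has a reaction energy of -55.3 kcal/mol at ωB97M-V/def2-TZVP//B3LYP-D3(BJ)/def2-SVP in the gas phase, in electronic energy, between the minima at the two ends of the path. It also has a reaction energy of -49.7 kcal/mol at B3LYP-D3(BJ)/def2-SVP in the gas phase, in electronic energy, between the minima at the two ends of the path.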